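What could the forecaster see, and what was hidden from it? It saw the drawn reactant `C/[C:5](=[N:6]\O)[O:3][CH2:8]C` and the drawn product `C[C:5]([N:6](O)[CH2:8]C)=[O:3]`, the bonds that change, and the method to be used. It saw no energy, no distance and no bond order.

The drawings themselves say this much. In the reactant the methylene carbon C8 of the ethyl group is bonded to O3, and O3 is bonded to C5. C5 holds a double bond to N6, and N6 carries a hydroxyl group. In the product C8 sits on N6. C8-N6 forms and C8-O3 breaks. C5-O3 rises to a double bond, and C5-N6 drops to a single bond. The reacting atoms C5, O3, C8 and N6 close a ring of four atoms at the transition state.

What did the forecaster make of that ring? The forecaster reasoned that a saturated carbon bridging two heteroatoms in so small a ring could not reach both partners with good overlap at once. It thought that nothing on the carbon-nitrogen double bond would point usefully at the back of the carbon-oxygen bond. The forecaster judged that the hydroxyl group should help the nitrogen only slightly, and that the methyl group on the migrating carbon should do nothing much to support positive charge. A very high barrier was therefore expected. Both partial bonds to the migrating carbon were expected to be long and alike in length, since the forecaster held that the ring should force a bridging arrangement close to symmetric. The transition state was expected to be central.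

What has to be known about the geometry of the bridge? The calculation gives lengths of 2.24 Å for C8-N6 and 2.17 Å for C8-O3 at the transition state. How much bonding is there at those distances? A definition is needed here: by bond order is meant the Wiberg bond order in the IAO basis, by charge the IAO charge, at B3LYP-D3(BJ)/def2-SVP on the data set's geometries. The calculation gives C8-N6 with a bond order of 0.36 at the transition state and C8-O3 with a bond order of 0.36. On how far each has come: C8-N6 has made 36% of its change in bond order, and C8-O3 has made 61% of its change in bond order. For the pair, the two forming and breaking bonds have made 49% of their change in bond order on average.

How high does this saddle point stand? A convention comes before any energy: unless something else is named, an energy here is an electronic energy at B3LYP-D3/TZVP in the gas phase, and a barrier is counted from the reactant as the data set optimised it on its own. The energies are the RGD1 data set's own, at B3LYP-D3/TZVP; the set assigned the saddle point to this reaction with a trained classifier and reports no path followed from it at a DFT level; bond orders and charges are ours, at B3LYP-D3(BJ)/def2-SVP on the data set's geometries. The calculation gives a 51.1 kcal/mol barrier in electronic energy at B3LYP-D3/TZVP in the gas phase (above the reactant as the data set optimised it on its own). For the balance of the two sides it gives a reaction energy of -13.3 kcal/mol in electronic energy at B3LYP-D3/TZVP in the gas phase (between the molecules of the two sides, each as the data set optimised it on its own). For the back reaction it gives a reverse barrier of 64.5 kcal/mol in electronic energy at B3LYP-D3/TZVP in the gas phase (above the product as the data set optimised it on its own).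

Now the guesses, item by item. On the height: the blind forecast of 60.0 kcal/mol for the barrier in electronic energy at B3LYP-D3/TZVP in the gas phase (above the reactant as the data set optimised it on its own) came out 8.9 kcal/mol too high. On the new bond: the blind forecast of 2.05 Å for C8-N6 at the transition state came out 0.19 Å too short. On the bond that is given up: the forecast of 1.95 Å for C8-O3 came out 0.22 Å too short. On the place of the saddle point: the blind forecast that the transition state would be central holds: the saddle point is central.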